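The ring in which the bonds change at the saddle point has six atoms, and the reaction as drawn names them: `O=C[C:8]([CH:4]=[CH2:5])=[CH2:7].Fc1cc(F)cc(C[CH:1]=[O:9])c1>>O=C[C:8]1=[CH:4][CH2:5][C@@H:1](Cc2cc(F)cc(F)c2)[O:9][CH2:7]1`.

Which atoms of the two molecules meet? The first molecule is a chain of four carbons, C5, C4, C8 and C7, with a methylene end at C5 and another at C7, and with an aldehyde group on C8. The second molecule brings its own aldehyde group, C1 doubly bonded to O9, and C1 carries a methylene linked to a phenyl ring with two fluorines. Two bonds form: C5-C1 and C7-O9. Reading the product from its drawing, C4-C8 rises to a double bond, while C5-C4 drops to a single bond, and so do C8-C7 and C1-O9. The aldehyde group on C8 stays in place in the product, and the phenyl ring with its fluorines stays on the methylene at C1.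

As drawn, from left to right, this step is a hetero-Diels-Alder reaction of a diene with a heterodienophile.

What is the geometry of this step, and where was it found? The saddle point, which the calculation describes as endo, and the minima on both sides were optimised at B3LYP-D3(BJ)/def2-SVP. Every other level here is a single point on those structures. Here the level is B3LYP-D3(BJ)/def2-SVP in the gas phase, energies are told in electronic energy and a barrier is measured from the separated molecules, save where something else is named.

What happens to the barrier of this saddle point when its energy is taken at M06-2X/6-31G(d)? From B3LYP-D3(BJ)/def2-SVP to M06-2X/6-31G(d)//B3LYP-D3(BJ)/def2-SVP the barrier, counted from the separated molecules, rises by 2.3 kcal/mol; both barriers are in electronic energy in the gas phase.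

And what happens at ωB97X-D/6-311+G(d,p), which differs in functional and in basis set? From B3LYP-D3(BJ)/def2-SVP to ωB97X-D/6-311+G(d,p)//B3LYP-D3(BJ)/def2-SVP the barrier, counted from the separated molecules, rises by 5.8 kcal/mol; both barriers are in electronic energy in the gas phase.

With both shifts told, how high does the barrier stand at each of the three levels? Keeping the structures of the saddle point and of the minima on both sides as B3LYP-D3(BJ)/def2-SVP gave them, the barrier in electronic energy above the separated molecules in the gas phase is 11.9 kcal/mol at B3LYP-D3(BJ)/def2-SVP, 14.2 kcal/mol at M06-2X/6-31G(d) and 17.7 kcal/mol at ωB97X-D/6-311+G(d,p).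

One question remains open: what energy separates the two sides of the step, the two starting molecules and the product? The geometry's own level assigns the step a reaction energy that comes to -32.9 kcal/mol between the separate, relaxed molecules of the two sides, in electronic energy at B3LYP-D3(BJ)/def2-SVP in the gas phase. Next comes a reaction energy that comes to -38.7 kcal/mol between the separate, relaxed molecules of the two sides, in electronic energy at M06-2X/6-31G(d)//B3LYP-D3(BJ)/def2-SVP in the gas phase. The third entry is a reaction energy that comes to -33.4 kcal/mol between the separate, relaxed molecules of the two sides, in electronic energy at ωB97X-D/6-311+G(d,p)//B3LYP-D3(BJ)/def2-SVP in the gas phase.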